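In the step `[H]/N=C/[CH:8]=[CH2:4].C=[CH:9][O:7]C>>[H]/N=C/[CH:8]([CH2:4][O:7]C)[CH:9]=C` an imine group sits on C8, whose partner in the carbon-carbon double bond is the methylene end C4, while C9 carries a methylene end through its own double bond and also O7, which bears a methyl group. A carbon-carbon bond forms, a carbon-oxygen bond forms, a carbon-oxygen bond breaks and a carbon-carbon double bond becomes a single bond: this pattern the step shares with the other members of its class, steps that start from two molecules, all from a public data set, all recomputed at one level. In the steps of one class the same bonds change and the same ones share an atom; the members have at most 10 non-hydrogen atoms. The molecule on the left is an imine with a vinyl group on its carbon, and its nitrogen carries one hydrogen. The molecule on the right is methyl vinyl ether. Each molecule brings two reacting atoms: C8 and C4 from the imine, C9 and O7 from the ether. C9-C8 forms between the alkene carbon next to the imine carbon and the oxygen-bearing carbon of the ether. O7-C4 forms between the ether oxygen and the methylene end of the imine. C9-O7 breaks, which parts the methoxy group from the carbon that held it. C8-C4 drops to a single bond. At the saddle point the reacting atoms C8, C4, O7 and C9 form a ring of four atoms. In the product C8 bears the imine carbon, one hydrogen, C4 and C9, the inner carbon of a new vinyl group, and C4 bears the methoxy oxygen. In this class two molecules meet at the saddle point; level, geometries and harmonic frequencies: B3LYP-D3(BJ)/def2-SVP; ideal gases, 298.15 K, 1 atm each; barriers count from the separated molecules. Zero-point energy, thermal enthalpy and entropy all change on the way up; the first two changes, and minus the temperature times the third, make the electronic barrier a free energy of activation. This step's barrier: 57.3 kcal/mol in electronic energy, 71.0 kcal/mol in free energy; the correction is +13.7 kcal/mol. +13.6 kcal/mol is the entropy term by itself: where two molecules moved and turned freely, one unit does so at the saddle point, and the rest has become vibration. 170 of this class's steps give a median correction of +12.6 kcal/mol; their middle four fifths span +9.8 kcal/mol to +14.2 kcal/mol; the step told here lies inside that range. On a further step of the class add 12.6 kcal/mol to the electronic barrier and keep a margin of 2.8 kcal/mol: that held in at least four of five counted steps. Applied here the rule yields 69.9 kcal/mol, the calculation 71.0 kcal/mol; that leaves 1.1 kcal/mol, which is inside the margin.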